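The azide `C[N:5]=[N+:9]=[N-:2]` carries a methyl group on N5, and N2 at the far end carries nothing. The alkene `CC(C)/[CH:3]=[CH:7]\C` has an isopropyl group on C3 and a methyl group on C7, drawn cis to each other. Written out in full, the step is `C[N:5]=[N+:9]=[N-:2].CC(C)/[CH:3]=[CH:7]\C>>CC(C)[C@@H:3]1[N:5](C)[N:9]=[N:2][C@@H:7]1C`. Two new bonds form, N5-C3 and N2-C7, and a ring of five atoms closes.

The step drawn here, read from left to right, is a 1,3-dipolar cycloaddition of an azide to an alkene.

The forecaster reasoned that the incoming azide would have to pass alkyl groups at both ends of the alkene. It thought that simple alkyl groups would give only a mild push and that methyl azide would bring no activation of its own. The forecaster expected no well-matched pairing of orbitals to help, and it expected a barrier above that of a terminal alkene. For the overall energy change, the forecaster reasoned that two pi bonds would be traded for two sigma bonds and that the azide would give up some delocalisation. A ring bearing cis alkyl groups should take back part of that gain through eclipsing.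

Before any energy, the ground rules: unless something else is named, an energy here is an electronic energy at ωB97M-V/def2-TZVP on geometries from B3LYP-D3(BJ)/def2-SVP in the gas phase and a barrier is counted from the separated molecules. For this saddle point the calculation finds a barrier of 20.9 kcal/mol at ωB97M-V/def2-TZVP//B3LYP-D3(BJ)/def2-SVP in the gas phase, in electronic energy, above the separated molecules. The blind forecast of 25.0 kcal/mol for the barrier in electronic energy above the separated molecules at ωB97M-V/def2-TZVP//B3LYP-D3(BJ)/def2-SVP in the gas phase came out 4.1 kcal/mol too high.

That figure is the bare electronic one, and a working chemist will want to know what the other kinds of energy make of the same saddle point. Zero-point energy is the vibrational energy that a molecule keeps even at absolute zero. Include that term and the climb stands at a barrier of 22.2 kcal/mol at ωB97M-V/def2-TZVP//B3LYP-D3(BJ)/def2-SVP in the gas phase, in electronic energy with zero-point energy, above the separated molecules. Enthalpy comes next, with a barrier of 21.5 kcal/mol at ωB97M-V/def2-TZVP//B3LYP-D3(BJ)/def2-SVP in the gas phase, in enthalpy, above the separated molecules. Free energy brings a barrier of 35.4 kcal/mol at ωB97M-V/def2-TZVP//B3LYP-D3(BJ)/def2-SVP in the gas phase, in free energy (harmonic, 1 atm), above the separated molecules. Treating the low modes differently gives a barrier of 35.5 kcal/mol at ωB97M-V/def2-TZVP//B3LYP-D3(BJ)/def2-SVP in the gas phase, in free energy (low modes after Grimme, 1 atm), above the separated molecules. Changing the standard state of the harmonic free energy gives a barrier of 33.5 kcal/mol at ωB97M-V/def2-TZVP//B3LYP-D3(BJ)/def2-SVP in the gas phase, in free energy (harmonic, 1 M), above the separated molecules. With the low modes treated the other way on that same standard state, the figure is a barrier of 33.6 kcal/mol at ωB97M-V/def2-TZVP//B3LYP-D3(BJ)/def2-SVP in the gas phase, in free energy (low modes after Grimme, 1 M), above the separated molecules.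

All of these start from the separated molecules. The count has a second starting place. From there the electronic climb is a barrier of 24.4 kcal/mol at ωB97M-V/def2-TZVP//B3LYP-D3(BJ)/def2-SVP in the gas phase, in electronic energy, above the complex of the two partners. The same start in free energy yields a barrier of 28.8 kcal/mol at ωB97M-V/def2-TZVP//B3LYP-D3(BJ)/def2-SVP in the gas phase, in free energy (harmonic, 1 M), above the complex of the two partners.

That leaves where the step leads. The ring lies at a -30.7 kcal/mol reaction energy at ωB97M-V/def2-TZVP//B3LYP-D3(BJ)/def2-SVP in the gas phase, in electronic energy, between the separate, relaxed molecules of the two sides. The blind forecast of -24.0 kcal/mol for the reaction energy in electronic energy between the separate, relaxed molecules of the two sides at ωB97M-V/def2-TZVP//B3LYP-D3(BJ)/def2-SVP in the gas phase came out 6.7 kcal/mol too high. The path shows a -28.1 kcal/mol reaction energy at ωB97M-V/def2-TZVP//B3LYP-D3(BJ)/def2-SVP in the gas phase, in electronic energy, between the minima at the two ends of the path. The smaller basis gives a -21.7 kcal/mol reaction energy at B3LYP-D3(BJ)/def2-SVP in the gas phase, in electronic energy, between the minima at the two ends of the path.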